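Question: how does the ring of `Cn1nnc(N)c1N` open to the diazo compound `C/N=C(\N)C(N)=[N+]=[N-]`, where along the path does the transition state lie, and how high is the barrier?

The reactant is a five-membered ring of three nitrogen atoms and two carbon atoms. With labels the step is written `C[n:3]1[n:1][n:8][c:7](N)[c:2]1N>>C/[N:3]=[C:2](\N)[C:7](N)=[N+:8]=[N-:1]`. N3 carries a methyl group and is bonded within the ring to N1 and to C2. C2 carries an amino group, and so does its neighbour C7. C7 is bonded to N8, and N8 to N1, which completes the ring. In the product the chain is open: N3 is an imine nitrogen doubly bonded to C2, C2 and C7 are joined by a single bond, and C7 bears the diazo group made of N8 and the terminal N1. One bond, N3-N1, breaks, and no new bond appears. N3-C2 rises to a double bond.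

From the structures one would expect a single stretching motion with the other bond orders shifting along with it. The forecaster reasoned that one broken bond and no new one should leave no room for a hidden intermediate, so that the path would run in one stage. The forecaster thought that the two amino groups would feed electron density into the ring and should make the opening cheaper. It reasoned that the methyl group on N3 might weaken the adjacent nitrogen-nitrogen bond somewhat. The forecaster argued that giving up the delocalisation of the ring would still be costly, and it expected the closed form to be the more stable isomer. The forecaster inferred that the transition state should therefore come late, with the breaking bond already stretched.

Two conventions come next. For the energies, unless something else is named, an energy here is an electronic energy at B3LYP-D3(BJ)/def2-SVP in the gas phase, and a barrier is counted from the minimum at the reactant end of the path. For the bonds, by bond order is meant the Wiberg bond order in the IAO basis, by charge the IAO charge.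

The thing to watch along the path is the distance between the methylated nitrogen and its ring neighbour. At the reactant end of the stretch the ring is still closed: 1% into the stretch of the path in which the bonds change, the electronic energy at B3LYP-D3(BJ)/def2-SVP in the gas phase stands at 4.1 kcal/mol above the minimum at the reactant end of the path; N3-N1 is 1.42 Å long (bond order 1.11). The next place to look at the same pair of atoms is close to the top of the profile: 76% into that stretch the energy stands at 26.3 kcal/mol; N3-N1 is 2.36 Å long (bond order 0.24).

Where does the transition state stand on this stretch? In the calculation, the transition state lies at 77% of the stretch of the path in which the bonds change. On its position, the blind forecast that the transition state would be late holds: judged by how far the bond changes have come, the transition state is late. The forecast that the path would run in one stage holds: the path has a single stage.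

How high is the top? The path's own profile has a barrier of 26.3 kcal/mol in electronic energy above the minimum at the reactant end of the path at B3LYP-D3(BJ)/def2-SVP in the gas phase. A single-point energy on the same geometries yields a barrier of 31.7 kcal/mol in electronic energy above the minimum at the reactant end of the path at ωB97M-V/def2-TZVP//B3LYP-D3(BJ)/def2-SVP in the gas phase. As to the height, the blind forecast of 35.0 kcal/mol for the barrier in electronic energy above the minimum at the reactant end of the path at B3LYP-D3(BJ)/def2-SVP in the gas phase was 8.7 kcal/mol too high.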